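`O=[C:5]1[O:7][CH2:2][C@@H:6]1c1ncco1>>O=[C:5]=[O:7].c1coc([CH:6]=[CH2:2])n1`

`CN(C)C(=O)[C@H:6]1[CH2:2][O:7][C:5]1=O>>CN(C)C(=O)[CH:6]=[CH2:2].O=[C:5]=[O:7]`

Taken from left to right as drawn, each of the two reactions is a loss of carbon dioxide from a beta-lactone ([2+2] cycloreversion to an alkene).

One change separates the two structures: the group on C6 is an oxazol-2-yl ring in the oxazol-2-yl member and a dimethylcarbamoyl group in the dimethylcarbamoyl member. Left-hand side of each: one molecule, a four-membered lactone ring. Ring atoms in order: C5, O7, C2, C6, closing back onto C5. C5 carries the carbonyl oxygen, C2 is a methylene carbon, and C6 holds one hydrogen and the varied group. Right-hand side of each: two molecules, carbon dioxide and an alkene. The bond changes are the same for both members. C6-C5 breaks and C2-O7 breaks, so the ring is gone. C6-C2 rises to a double bond, and that is the alkene. O7-C5 rises to a double bond, and C5 with its two oxygens is the carbon dioxide. The varied group sits directly on C6, an atom whose bonds change, on both sides of each reaction: on a ring carbon of the lactone, then on an alkene carbon. The oxazol-2-yl group is bonded to C6 through the ring carbon between its oxygen and nitrogen. The dimethylcarbamoyl group is bonded to C6 through its carbonyl carbon, whose nitrogen bears two methyl groups.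

The structures of reactants and products were optimised once, at B3LYP-D3(BJ)/def2-SVP, and their harmonic frequencies come from that level too; for both members the reaction energy is taken between the separate, relaxed molecules of the two sides, right-hand side less left-hand side; what is compared throughout is the reaction energy at B3LYP-D3(BJ)/def2-SVP in the gas phase; lower means further towards the negative; at 1.0 kcal/mol or less apart, two reaction energies are too close to call; in the free energies the temperature is 298.15 K and each molecule is an ideal gas at 1 atm; two product molecules have more free motion than the one reactant had, and only the free energy counts that gain of entropy.

The oxazol-2-yl member's reaction energy in electronic energy amounts to -15.5 kcal/mol, the dimethylcarbamoyl member's to -8.5 kcal/mol, so that the oxazol-2-yl member lies 7.0 kcal/mol lower.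

In free energy, -28.8 kcal/mol is computed as the reaction energy of the oxazol-2-yl member, -23.4 kcal/mol as that of the dimethylcarbamoyl member, so that the oxazol-2-yl member lies 5.4 kcal/mol lower.

Run the dimethylcarbamoyl member's reaction forwards and the oxazol-2-yl member's backwards, on paper: the energy of that exchange is the dimethylcarbamoyl member's reaction energy less the oxazol-2-yl member's.

The oxazol-2-yl member's reaction energy shifts by -13.3 kcal/mol between electronic energy and free energy; the dimethylcarbamoyl member's shifts by -14.9 kcal/mol: the difference goes from +7.0 kcal/mol to +5.4 kcal/mol, a change of 1.6 kcal/mol.

For 196 counted pairs from 106 reactions of the class, this change of the kind of energy shifts a reaction energy by 13.7 kcal/mol and the difference within a pair by 0.4 kcal/mol, median sizes; in eight pairs out of ten the difference changes by at most 0.7 kcal/mol; 140 pairs can be ranked in electronic energy, and in free energy the ranking is unchanged in 133, reversed in none and lost, as too close, in 7; the pairs counted for the class include this pair.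

For a pair of the class that was not counted, the difference in free energy can be put equal to the one in electronic energy, a rule that is off by 0.7 kcal/mol or less eight times out of ten; the ranking is kept in 133 of 140 ranked pairs; for a single reaction energy the median shift is 13.7 kcal/mol: at least twice a difference's 0.4 kcal/mol; agreement between the two settings is counted; the accuracy of the harmonic treatment is a separate matter.

Carried over unchanged, this pair's difference would be off by 1.6 kcal/mol, outside the 0.7 kcal/mol allowed; and the oxazol-2-yl member keeps the lower reaction energy from electronic energy to free energy.

How often such an estimate holds was counted on some computed cases of the class; for further cases it may hold less often.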